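Read off the drawing first. In the reactant `[H]/N=[C:1](N)\[N+:6](=N/O)[O-:5]`, C1 carries an imino nitrogen, an amino group and N6. N6 is the positively charged nitrogen of the drawing; it holds the negatively charged oxygen O5 and is doubly bonded to a further nitrogen that bears a hydroxyl group. In the product `[H]/N=[C:1](/N)[O:5]/[N:6]=N/O`, C1 keeps its imino and amino nitrogens and is bonded to O5. O5 is still bonded to N6, and the formal charges are gone from the drawing.

Two bonds change. C1-O5 forms. C1-N6 breaks. The nitrogen-oxygen bond joining O5 and N6 is drawn on both sides, so at the saddle point the three reacting atoms make a three-membered ring.

What would one make of this from the structures alone? The forecaster reasoned that C1 has to give up a strong bond to nitrogen while the three-centred arrangement keeps both partial bonds long and weak. It expected the two nitrogen substituents on C1 to support positive charge on that carbon, with the negative charge expected to stay on O5. The forecaster pictured the transition state as something like an ion pair, and it reasoned that this should ease a shift that would still be costly. The forecaster held that the old bond would give up more of its bond order than the new bond would have picked up.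

Now the geometry of the saddle point. The calculation gives C1-O5 at 2.05 Å and C1-N6 at 1.89 Å at the transition state. For the forming bond, the forecast of 2.10 Å for C1-O5 came out 0.05 Å too long, which counts as a hit. For the breaking bond, the forecast of 2.05 Å for C1-N6 came out 0.16 Å too long.

Lengths of two different kinds of bond are awkward to set against each other, and bond orders are the handier yardstick. A word on terms: by bond order is meant the Wiberg bond order in the IAO basis, by charge the IAO charge, at B3LYP-D3(BJ)/def2-SVP on the data set's geometries. The calculation gives a bond order of 0.22 for C1-O5 at the transition state and a bond order of 0.35 for C1-N6. On how far each has come: C1-O5 has made 17% of its change in bond order, and C1-N6 has made 58% of its change in bond order. On which of the two is further along: the blind forecast that C1-N6 would be further along than C1-O5 at the transition state holds: at the transition state, C1-N6 is further along than C1-O5. Averaged over both, the two forming and breaking bonds have made 38% of their change in bond order on average at the transition state, and this is an early transition state.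

Where does the charge sit in this three-membered ring? The calculation finds C1 with a charge of 0.42 e at the transition state, O5 with a charge of -0.48 e and N6 with a charge of 0.08 e.

That leaves the energies, and the convention comes before them: barriers are counted from the reactant as the data set optimised it on its own; unless something else is named they are given in electronic energy, in the gas phase, at B3LYP-D3/TZVP. The energies are the RGD1 data set's own, at B3LYP-D3/TZVP; the set assigned the saddle point to this reaction with a trained classifier and reports no path followed from it at a DFT level; bond orders and charges are ours, at B3LYP-D3(BJ)/def2-SVP on the data set's geometries. How high is the climb? The calculation gives a barrier of 40.3 kcal/mol in electronic energy at B3LYP-D3/TZVP in the gas phase (above the reactant as the data set optimised it on its own). On that figure, the blind forecast of 42.0 kcal/mol for the barrier in electronic energy at B3LYP-D3/TZVP in the gas phase (above the reactant as the data set optimised it on its own) came out 1.7 kcal/mol too high, which counts as a hit. How do the two sides compare? The calculation gives a reaction energy of -11.1 kcal/mol in electronic energy at B3LYP-D3/TZVP in the gas phase (between the molecules of the two sides, each as the data set optimised it on its own). For the way back from the oxygen-bound product, the calculation gives a reverse barrier of 51.4 kcal/mol in electronic energy at B3LYP-D3/TZVP in the gas phase (above the product as the data set optimised it on its own).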